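One bond has to be made and one broken in `CC[C:6](=O)[O:7]/[CH:3]=[N:9]/c1cccc(C(F)(F)F)c1>>CC[C:6](=O)[N:9](c1cccc(C(F)(F)F)c1)[CH:3]=[O:7]`: N9-C6 forms and O7-C6 breaks. The step drawn here, read from left to right, is a Mumm rearrangement. C6 carries the ethyl group and a carbonyl oxygen, and in the reactant it is tied to O7, which is also bonded to C3. C3 bears one hydrogen and a double bond to N9, and N9 carries the aryl ring with its trifluoromethyl group. In the product C6 stands on N9, and C3 and O7 make up a formyl group on the same nitrogen. So C3-O7 rises to a double bond and C3-N9 drops to a single bond.

How high is the saddle point between these two structures, and how many numbers can stand for that one height? Here the level is ωB97M-V/def2-TZVP//B3LYP-D3(BJ)/def2-SVP in the gas phase, energies are told in electronic energy and a barrier is measured from the reactant at its lowest located minimum, save where something else is named. On this footing the step has a barrier of 24.5 kcal/mol in electronic energy above the reactant at its lowest located minimum at ωB97M-V/def2-TZVP//B3LYP-D3(BJ)/def2-SVP in the gas phase. What happens to that number when the bare electronic energy gives way to other kinds of energy? Zero-point energy is the next term, and the step then has a barrier of 23.8 kcal/mol in electronic energy with zero-point energy above the reactant at its lowest located minimum at ωB97M-V/def2-TZVP//B3LYP-D3(BJ)/def2-SVP in the gas phase. At B3LYP-D3(BJ)/def2-SVP in the gas phase, electronic energy with zero-point energy in place of electronic energy moves the barrier, counted from the reactant at its lowest located minimum, by 0.7 kcal/mol: the two values count as about the same. The enthalpy of activation is the enthalpy of the saddle point minus that of the reactant, with the vibrational, rotational and translational heat terms counted on top of the electronic energy. The calculation places the step at a barrier of 23.4 kcal/mol in enthalpy above the reactant at its lowest located minimum at ωB97M-V/def2-TZVP//B3LYP-D3(BJ)/def2-SVP in the gas phase. At B3LYP-D3(BJ)/def2-SVP in the gas phase, enthalpy in place of electronic energy lowers the barrier, counted from the reactant at its lowest located minimum, by 1.1 kcal/mol. Free energy comes next, and its harmonic form yields a barrier of 24.9 kcal/mol in free energy (harmonic, 1 atm) above the reactant at its lowest located minimum at ωB97M-V/def2-TZVP//B3LYP-D3(BJ)/def2-SVP in the gas phase. At B3LYP-D3(BJ)/def2-SVP in the gas phase, free energy (harmonic, 1 atm) in place of electronic energy moves the barrier, counted from the reactant at its lowest located minimum, by 0.4 kcal/mol: the two values count as about the same. A separate treatment of the low modes yields a barrier of 24.5 kcal/mol in free energy (low modes after Grimme, 1 atm) above the reactant at its lowest located minimum at ωB97M-V/def2-TZVP//B3LYP-D3(BJ)/def2-SVP in the gas phase. At B3LYP-D3(BJ)/def2-SVP in the gas phase, free energy (low modes after Grimme, 1 atm) in place of electronic energy moves the barrier, counted from the reactant at its lowest located minimum, by 0.0 kcal/mol: the two values count as about the same. The standard state is the last choice of this kind: the harmonic form stands at a barrier of 24.9 kcal/mol in free energy (harmonic, 1 M) above the reactant at its lowest located minimum at ωB97M-V/def2-TZVP//B3LYP-D3(BJ)/def2-SVP in the gas phase, and the form with treated low modes stands at a barrier of 24.5 kcal/mol in free energy (low modes after Grimme, 1 M) above the reactant at its lowest located minimum at ωB97M-V/def2-TZVP//B3LYP-D3(BJ)/def2-SVP in the gas phase.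

What remains is the electronic method. Which height does each level assign to one and the same set of geometries? The barrier in electronic energy above the reactant at its lowest located minimum in the gas phase, always with the saddle point and the minima on both sides as optimised at B3LYP-D3(BJ)/def2-SVP, comes to 22.0 kcal/mol at B3LYP-D3(BJ)/def2-SVP, 22.6 kcal/mol at PBE0-D3(BJ)/def2-SVP, 22.2 kcal/mol at PBE0-D3(BJ)/def2-TZVP, 24.3 kcal/mol at ωB97X-D/def2-TZVP and 24.5 kcal/mol at ωB97M-V/def2-TZVP. Each of these can be held against the geometry's own level. Set against B3LYP-D3(BJ)/def2-SVP, PBE0-D3(BJ)/def2-SVP//B3LYP-D3(BJ)/def2-SVP moves the barrier, counted from the reactant at its lowest located minimum, by 0.6 kcal/mol: the two values count as about the same; both barriers are in electronic energy in the gas phase. In the same way, set against B3LYP-D3(BJ)/def2-SVP, PBE0-D3(BJ)/def2-TZVP//B3LYP-D3(BJ)/def2-SVP moves the barrier, counted from the reactant at its lowest located minimum, by 0.2 kcal/mol: the two values count as about the same; both barriers are in electronic energy in the gas phase. Likewise, set against B3LYP-D3(BJ)/def2-SVP, ωB97X-D/def2-TZVP//B3LYP-D3(BJ)/def2-SVP raises the barrier, counted from the reactant at its lowest located minimum, by 2.3 kcal/mol; both barriers are in electronic energy in the gas phase.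

Where does the step lead? The step has a reaction energy of -15.7 kcal/mol in electronic energy between the minima at the two ends of the path at B3LYP-D3(BJ)/def2-SVP in the gas phase. The path has a reaction energy of -13.8 kcal/mol in electronic energy between the minima at the two ends of the path at ωB97M-V/def2-TZVP//B3LYP-D3(BJ)/def2-SVP in the gas phase.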